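In `C[Si](C)(C)O[C:7](=[CH:9]/[CH:3]=[CH2:4])/[CH:5]=[CH:1]\[CH3:2]>>C[Si](C)(C)O[C:7](/[CH:9]=[CH:3]\[CH3:4])=[CH:5]/[CH:1]=[CH2:2]` one bond has to be made, H2-C4, and one has to be broken, H2-C2. The step drawn here, read from left to right, is a [1,7]-sigmatropic hydrogen shift.

The reactant is a conjugated triene, a carbon chain seven atoms long that runs C4, C3, C9, C7, C5, C1, C2. Its double bonds are C3-C4, C7-C9 and C1-C5. C4 is a methylene end. C2 is a methyl group, and H2 is one of its three hydrogens. The middle carbon of the chain, C7, bears an oxygen, and that oxygen carries a trimethylsilyl group, so the C7-C9 double bond belongs to a silyl enol ether. C3, C9, C5 and C1 each bear one hydrogen, and no other substituent stands on the chain. The C1-C5 double bond is drawn cis, with C2 and C7 on the same side. C3 and C5 stand on the same side of the C7-C9 double bond.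

H2 leaves C2 and arrives at C4, the other end of the chain, and the double bonds shift along the chain in the same step. C2-C1 rises to a double bond, C5-C7 rises to a double bond and C9-C3 rises to a double bond. C1-C5 drops to a single bond, C7-C9 drops to a single bond and C3-C4 drops to a single bond.

Drawn plain, the product is the same molecule as the reactant. In it C4 is the methyl group, bearing the former H2, and C2 is the methylene end. The silyl ether oxygen stays on C7, whose double bond now runs to C5, and the new C9-C3 double bond is drawn cis, with C4 and C7 on the same side.

Barriers from the reactant at its lowest located minimum, in electronic energy, in the gas phase, on geometries optimised at B3LYP-D3(BJ)/def2-SVP. The barrier of this step: 22.3 kcal/mol at B3LYP-D3(BJ)/def2-SVP; 24.1 kcal/mol at B3LYP-D3(BJ)/def2-TZVP; the move, +1.8 kcal/mol. Among the 151 steps of its class computed alike the median move is +2.1 kcal/mol; between +1.8 kcal/mol and +2.7 kcal/mol lie eight of ten: this step lies at the lower edge of that span. Add the class's median to a barrier at B3LYP-D3(BJ)/def2-SVP: in eight of ten or more of these steps the sum lay within 0.6 kcal/mol of the barrier at B3LYP-D3(BJ)/def2-TZVP; on a next step of the class allow for as much. For this step the sum is 24.4 kcal/mol and the barrier at B3LYP-D3(BJ)/def2-TZVP 24.1 kcal/mol: 0.3 kcal/mol apart, within the allowance.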